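Bonds to make and break in this step, by label, straight from the drawing: `[CH2:5]=[O+:9][O-:4].C[C:2](C(F)(F)F)=[CH2:6]>>C[C@:2]1(C(F)(F)F)[CH2:5][O:9][O:4][CH2:6]1`. As drawn, from left to right, this step is a 1,3-dipolar cycloaddition of a carbonyl oxide to an alkene.

On the left, the carbonyl oxide is a chain of three atoms, C5, O9 and O4 in that order. C5 is a methylene end, double-bonded to O9; O9 carries the formal positive charge, and O4, at the other end of the chain, carries the formal negative charge. The alkene has its double bond between C2 and C6. C6 is a methylene end, and C2 carries a methyl group and a trifluoromethyl group.

New on the product side are C5-C2 and O4-C6: two bonds form, each joining one end of the chain to one alkene carbon. The carbon end, C5, bonds to the substituted alkene carbon, C2, and the oxygen end, O4, bonds to the methylene end, C6. C5-O9 drops to a single bond, and C2-C6 drops to a single bond. On the right stands one neutral molecule, a cyclic peroxide with a five-membered ring of three carbons and two adjacent oxygens. C2 now has four carbon neighbours: the methyl carbon, the trifluoromethyl carbon, C5 and C6.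

Each reaction energy is taken between the separate, relaxed molecules of the two sides; one set of geometries, optimised at B3LYP-D3(BJ)/def2-SVP, serves both levels; electronic energies in the gas phase are used throughout. This step's reaction energy is -61.8 kcal/mol at B3LYP/def2-SVP and -67.1 kcal/mol at B3LYP-D3(BJ)/def2-SVP: a shift of -5.3 kcal/mol. In this class, with 241 steps counted, the shift has its median at -5.2 kcal/mol; -6.5 kcal/mol to -4.5 kcal/mol holds eight of ten; this step, one of those counted, lies inside that span. On a further step of the class, take 5.2 kcal/mol off the value at B3LYP/def2-SVP, and the result estimates that step's reaction energy at B3LYP-D3(BJ)/def2-SVP, give or take 1.3 kcal/mol (how far that span reaches from its median); it is the shift's spread that the margin measures: how near either level comes to the true value is another matter. This step by the rule: -61.8 kcal/mol less 5.2 kcal/mol comes to -67.0 kcal/mol, against -67.1 kcal/mol at B3LYP-D3(BJ)/def2-SVP, a gap of 0.1 kcal/mol, inside the margin.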